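The bonds to make and break can be read straight off `COC(=O)c1ccc([C:9](=[O:1])/[CH:8]=[C:2](/C)[O:7][CH:3]=O)cc1>>COC(=O)c1ccc(/[C:9]([O:1][CH:3]=O)=[CH:8]/[C:2](C)=[O:7])cc1`: O1-C3 forms and O7-C3 breaks. As drawn, from left to right, this step is a 1,5-shift of an acyl group between the two oxygens of an enol ester of a 1,3-dicarbonyl compound. The acyl group in question is a formyl group: C3 bears one hydrogen and one carbonyl oxygen, and its third bond is the one to O7. The reactant is a methyl benzoate with a side chain at the para position. The benzene ring is joined to C9, a ketone carbon with O1 as its carbonyl oxygen. C9 is also bonded to C8, an alkene carbon bearing one hydrogen, and C8 is double-bonded to C2. C2 bears a methyl group and O7, so O7 is the enol oxygen that links C2 to the formyl carbon C3. O1 stands on C9 and O7 on C2, the two ends of the chain C9, C8, C2. The ester group on the ring has no labelled atom, and none of its bonds changes. Besides O1-C3 and O7-C3, four bonds change order as drawn. C9-C8 rises to a double bond and C2-O7 rises to a double bond. O1-C9 drops to a single bond and C8-C2 drops to a single bond. No carbon-carbon bond forms or breaks. In the product, C9 bears the benzene ring, the double bond to C8 and O1, which now carries the formyl group, and C2 is a ketone carbon with O7 as its carbonyl oxygen and the methyl group beside it. Counted from the reactant at its lowest located minimum: electronic energies, gas phase, geometries from B3LYP-D3(BJ)/def2-SVP throughout. This step's barrier is 10.3 kcal/mol at B3LYP-D3(BJ)/def2-SVP and 9.8 kcal/mol at B3LYP-D3(BJ)/def2-TZVP: it moves by -0.5 kcal/mol. Of its class 160 steps are computed alike: for them that move has a median of -0.1 kcal/mol, and eight of ten lie between -0.5 kcal/mol and +0.7 kcal/mol: this step lies at the lower edge of that span. The class's median move, -0.1 kcal/mol, is small: what counts on a next step of this class computed alike is the allowance: the barrier at B3LYP-D3(BJ)/def2-SVP with the median added came within 0.8 kcal/mol of the barrier at B3LYP-D3(BJ)/def2-TZVP in eight of ten or more of these steps. This step's own sum, 10.2 kcal/mol, misses its barrier at B3LYP-D3(BJ)/def2-TZVP by 0.4 kcal/mol: within the allowance.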